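`COC/[CH:6]=[S+:5]/[O-:9].COC(=O)[C:2]#[C:1]C(F)(F)F`

The ring in which the bonds change holds five atoms at the saddle point: C6, S5 and O9 of one reactant, C1 and C2 of the other. The reaction as drawn is `COC/[CH:6]=[S+:5]/[O-:9].COC(=O)[C:2]#[C:1]C(F)(F)F>>COC[C@@H:6]1[S:5][O:9][C:2](C(=O)OC)=[C:1]1C(F)(F)F`. As drawn, from left to right, this step is a 1,3-dipolar cycloaddition of a sulfine (a thiocarbonyl oxide) to an alkyne.

The sulfine brings a chain of three atoms, C6, S5 and O9. C6 carries one hydrogen and is double-bonded to S5. S5 carries a formal plus charge. O9 is bonded to S5 alone and carries a formal minus charge. The remaining substituent on C6 is a methoxymethyl group: a methylene stands next to C6, and the ether oxygen and its methyl group stand beyond that methylene. The alkyne brings two atoms, C1 and C2, joined by a triple bond, and neither of them carries a hydrogen. C1 bears a trifluoromethyl group. C2 bears a methyl ester, attached through its carbonyl carbon. The two alkyne carbons carry different groups, and the drawing says which of them meets which end of the sulfine.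

Two bonds form. C6-C1 is the new carbon-carbon bond, and it joins the sulfine carbon to the alkyne carbon with the trifluoromethyl group. O9-C2 is the new carbon-oxygen bond, and it joins the sulfine oxygen to the alkyne carbon with the ester. C6-S5 drops to a single bond. C1-C2 drops to a double bond. S5-O9 is drawn as a single bond on both sides.

The drawn product is a neutral five-membered ring that runs C6, S5, O9, C2, C1 and back to C6. S5 now has two single bonds, one to C6 and one to O9. C2 and C1 are the two ends of the ring double bond, and they keep the ester and the trifluoromethyl group on neighbouring ring carbons. C6 stands between S5 and C1, keeps its hydrogen and its methoxymethyl group, and is drawn as a stereocentre with one configuration.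

A bond's progress is the share made of its change in Wiberg bond order from end to end of the path; the energies, electronic, in the gas phase, at B3LYP-D3(BJ)/def2-SVP, count from the complex of the two partners. The step has a barrier of 14.3 kcal/mol and a reaction energy of -59.9 kcal/mol. At the saddle point C6-C1 measures 2.23 Å (bond order 0.33) and O9-C2 measures 2.14 Å (bond order 0.28). At the saddle point the two forming bonds have come 29% of their way on the mean; its class, 405 steps computed alike, has a median of 30%, with eight of ten from 28% to 31%: this step lies at the lower edge of that span, within a point of its end. Halved at the median of their reaction energies, -57.5 kcal/mol, these steps show a median of 29% at the saddle points of the more downhill half and of 30% in the other half: within a point of each other: in this class the two halves do not part; this step is of the more downhill half. Over 87 classes computed alike the classes' saddle points lie at a median of 27% in the most downhill third of the classes, by their median reaction energies (-107.9 kcal/mol to -31.5 kcal/mol), of 39% in the middle third and of 51% in the third at the uphill end (-9.5 kcal/mol to +39.7 kcal/mol); this step's class, at -57.5 kcal/mol, stands in the first third; for related steps textbooks know this direction, the more downhill the earlier the saddle point, as the Hammond postulate. In this step's class the bonds have come within 2 points of the class's median in eight of ten or more of the steps: so much to allow for on a next step of the class. Oxidised sulfur needs a larger basis than def2-SVP. With the geometries unchanged, a better level, ωB97M-V/def2-TZVP, gives this step a barrier of 20.1 kcal/mol and a reaction energy of -52.2 kcal/mol. At ωB97M-V/def2-TZVP the median reaction energy for this step's class would be about -50 kcal/mol in place of -57.5 kcal/mol.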